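When someone quotes the barrier of `C1CC1[C:1]1([N+:7](=[O:3])[O-:2])CC[CH2:9]1>>[O:3]=[N:7][OH:2].C1CC1[C:1]1=[CH:9]CC1`, which number do they mean?

Let us start with the bonds. H9-O2 forms, H9-C9 breaks and C1-N7 breaks, and C9-C1 rises to a double bond. Now read the drawing again and follow each atom. The reactant holds a four-membered ring and a three-membered ring, and both rings are still there on the right of the arrow. The nitro group stands on C1, the three-membered ring stands on C1 as well, and H9 stands on C9, the ring neighbour of C1. O2 is one oxygen of the nitro group, and it picks up H9. O3 is the other oxygen and stays on N7. The nitrogen departs with both of its oxygens, and the ring keeps a new double bond.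

As drawn, from left to right, this step is a five-centre loss of nitrous acid from a nitroalkane.

Your question has a plain answer: one saddle point can carry several numbers, all of them correct, and each belongs to its own setting. So let us lay out what is open. How high does the saddle point stand above the reactant? If the structures stay as they are and only the method for the energy changes, how far does that number move? What does a continuum around the molecule do to it? And where does the step lead?

A number means little until its setting is named. The setting, unless another is named: electronic energy, ωB97M-V/def2-TZVP//B3LYP-D3(BJ)/def2-SVP, the gas phase, with a barrier measured from the reactant at its lowest located minimum.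

So how high is the saddle point? The calculation finds a barrier that comes to 48.6 kcal/mol in electronic energy above the reactant at its lowest located minimum at ωB97M-V/def2-TZVP//B3LYP-D3(BJ)/def2-SVP in the gas phase.

Now we keep the structures and change the method for the energy. Level after level on the same structures (the saddle point and the minima on both sides, from B3LYP-D3(BJ)/def2-SVP), the barrier in electronic energy above the reactant at its lowest located minimum in the gas phase reads 45.1 kcal/mol at B3LYP-D3(BJ)/def2-SVP, 49.5 kcal/mol at M06-2X/6-311+G(d,p), 48.6 kcal/mol at PBE0-D3(BJ)/def2-SVP, 48.5 kcal/mol at ωB97X-D/6-311+G(d,p) and 48.6 kcal/mol at ωB97M-V/def2-TZVP.

Each of these values can be set beside the one from the method that produced the geometries. Begin with the second entry of that list: in electronic energy in the gas phase, the change from B3LYP-D3(BJ)/def2-SVP to M06-2X/6-311+G(d,p)//B3LYP-D3(BJ)/def2-SVP raises the barrier, counted from the reactant at its lowest located minimum, by 4.4 kcal/mol. The third entry comes next: in electronic energy in the gas phase, the change from B3LYP-D3(BJ)/def2-SVP to PBE0-D3(BJ)/def2-SVP//B3LYP-D3(BJ)/def2-SVP raises the barrier, counted from the reactant at its lowest located minimum, by 3.5 kcal/mol. Then the fourth: in electronic energy in the gas phase, the change from B3LYP-D3(BJ)/def2-SVP to ωB97X-D/6-311+G(d,p)//B3LYP-D3(BJ)/def2-SVP raises the barrier, counted from the reactant at its lowest located minimum, by 3.4 kcal/mol.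

The continuum comes last, with two solvents and two models for each. Here is the first solvent, one model at a time. Going from the gas phase to a conductor-like polarizable continuum model of acetonitrile at B3LYP-D3(BJ)/def2-SVP, in electronic energy, moves the barrier, counted from the reactant at its lowest located minimum, by 0.9 kcal/mol: the two values count as about the same. Going from the gas phase to the SMD (solvation model based on density) continuum model of acetonitrile at B3LYP-D3(BJ)/def2-SVP, in electronic energy, moves the barrier, counted from the reactant at its lowest located minimum, by 0.9 kcal/mol: the two values count as about the same.

The second solvent takes the same two kinds of model. Going from the gas phase to a conductor-like polarizable continuum model of toluene at B3LYP-D3(BJ)/def2-SVP, in electronic energy, moves the barrier, counted from the reactant at its lowest located minimum, by 0.4 kcal/mol: the two values count as about the same. Going from the gas phase to the SMD (solvation model based on density) continuum model of toluene at B3LYP-D3(BJ)/def2-SVP, in electronic energy, moves the barrier, counted from the reactant at its lowest located minimum, by 0.6 kcal/mol: the two values count as about the same.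

That leaves the end of the path, with nitrous acid and the ring product on the right of the arrow.

The step has a reaction energy that comes to 17.1 kcal/mol in electronic energy between the minima at the two ends of the path at ωB97M-V/def2-TZVP//B3LYP-D3(BJ)/def2-SVP in the gas phase.

It also has a reaction energy that comes to 20.2 kcal/mol in electronic energy between the minima at the two ends of the path at B3LYP-D3(BJ)/def2-SVP in the gas phase.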